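`Clc1ccc(/[CH:6]=[S+:5]/[O-:4])cc1.C[C:7]#[C:1]CC#N>>C[C:7]1=[C:1](CC#N)[C@@H:6](c2ccc(Cl)cc2)[S:5][O:4]1`

`Clc1cccc(/[CH:6]=[S+:5]/[O-:4])c1.C[C:7]#[C:1]CC#N>>C[C:7]1=[C:1](CC#N)[C@@H:6](c2cccc(Cl)c2)[S:5][O:4]1`

As drawn, from left to right, either reaction is a 1,3-dipolar cycloaddition of a sulfine (a thiocarbonyl oxide) to an alkyne.

The 4-chlorophenyl member and the 3-chlorophenyl member differ in one place: the chlorine of the aryl group on C6 stands para to the ring carbon that carries C6 in the 4-chlorophenyl member and meta to that carbon in the 3-chlorophenyl member. Everything else in the two drawings is shared. In each sulfine, C6 carries one hydrogen and the aryl group and is double-bonded to S5, a sulfur with a formal positive charge. S5 is singly bonded to O4, an oxygen with a formal negative charge. The partner in both members is one and the same alkyne, with a carbon-carbon triple bond between C7 and C1. C7 carries a methyl group, and C1 carries a methylene group that ends in the cyano group. Two bonds form, C6-C1 and O4-C7, and no bond breaks as drawn. C6-S5 drops to a single bond, and C1-C7 drops to a double bond. The changed group therefore sits directly on C6, an atom of the new bond to C1, while the chlorine itself lies on the aryl ring, outside the reacting atoms. Each product is a neutral five-membered ring that runs O4, S5, C6, C1, C7 and back to O4, with C6 as a stereocentre.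

Every barrier below is computed at B3LYP-D3(BJ)/def2-SVP in the gas phase; a barrier means, for both members, the height above the separated molecules; gaps of 1.0 kcal/mol or less are left uncalled; both kinds of energy are computed on one set of geometries, optimised at B3LYP-D3(BJ)/def2-SVP, with the harmonic frequencies from there; the free energies are for 298.15 K, each molecule taken as an ideal gas at 1 atm; the free energy, unlike the electronic energy, counts that two separate molecules give up free motion to reach one saddle point. In electronic energy one finds a barrier of 7.1 kcal/mol for the 4-chlorophenyl member and of 8.0 kcal/mol for the 3-chlorophenyl member; the gap, 0.9 kcal/mol, is too close to call. The barriers in free energy are 22.8 kcal/mol for the 4-chlorophenyl member and 23.9 kcal/mol for the 3-chlorophenyl member: the two lie 1.1 kcal/mol apart, and the 4-chlorophenyl member has the lower barrier. The change from electronic energy to free energy moves the 4-chlorophenyl member's barrier by +15.7 kcal/mol and the 3-chlorophenyl member's by +15.9 kcal/mol; the 3-chlorophenyl member's barrier less the 4-chlorophenyl member's makes a gap of +0.9 kcal/mol before the change and of +1.1 kcal/mol after, a move of 0.2 kcal/mol. Over 562 counted pairs, made of 457 reactions of this class, the sizes of the moves have these medians: 13.5 kcal/mol for a barrier, 0.4 kcal/mol for a gap; for eight of ten gaps the move is 0.7 kcal/mol or less; of the 276 pairs whose gap is called in electronic energy, the order in free energy is the same in 221, the reverse in none and too close to call in 55; this pair is among those counted. Should a further pair of this class come up, what the gap is in electronic energy serves as the estimate in free energy, and eight of ten stay within 0.7 kcal/mol of that; the barriers themselves move at least twice as far: 13.5 kcal/mol in the median against 0.4 kcal/mol; these numbers are on the change of the kind of energy alone, not on how true the harmonic treatment is. For this pair the gap's move is 0.2 kcal/mol: within the 0.7 kcal/mol that covers eight cases of ten; too close to call in electronic energy, the pair's order is called in free energy: the 4-chlorophenyl member has the lower barrier.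

How often such an estimate holds was counted on some computed cases of the class; for further cases it may hold less often.

Oxidised sulfur needs a larger basis than def2-SVP. Outside that comparison, on the same geometries, the more reliable ωB97M-V/def2-TZVP gives electronic barriers of 16.9 kcal/mol for the 4-chlorophenyl member and 17.7 kcal/mol for the 3-chlorophenyl member.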